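`C/[N+:9]([O-:5])=[CH:2]/c1cccs1.O=C[CH:3]=[CH2:4]`

How far does the barrier of this step differ from level to level when the structures stay the same?

The bonds change in a ring of five atoms, C2, N9, O5, C3 and C4, which the reacting atoms form at the saddle point of this reaction: `C/[N+:9]([O-:5])=[CH:2]/c1cccs1.O=C[CH:3]=[CH2:4]>>C[N:9]1[O:5][C@@H:3](C=O)[CH2:4][C@@H:2]1c1cccs1`. The step drawn here, read from left to right, is a 1,3-dipolar cycloaddition of a nitrone to an alkene. On the left, N9 carries a methyl group and a formal positive charge, O5 carries a formal negative charge, and N9 is double-bonded to C2, which bears the thiophene ring. The partner has a double bond between C4 and C3, with a formyl group on C3. Two bonds form, C2-C4 and O5-C3. C2-N9 drops to a single bond, and C4-C3 drops to a single bond as well. The drawn product has the formyl group on C3 and the thiophene ring on C2.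

The saddle point, endo and with the formyl C=O s-cis to the reacting C4-C3 double bond, and the minima on both sides were optimised at B3LYP-D3(BJ)/def2-SVP; every other level here is a single point on those geometries. What does going to each other level do to the barrier, how high is the barrier at each, and what is the reaction energy at each? Throughout, unless something else is named, barriers are counted from the complex of the two partners and given in electronic energy, in the gas phase, at B3LYP-D3(BJ)/def2-SVP.

The shifts come level by level. From B3LYP-D3(BJ)/def2-SVP to M06-2X/def2-TZVP//B3LYP-D3(BJ)/def2-SVP the barrier, counted from the complex of the two partners, rises by 4.0 kcal/mol; both barriers are in electronic energy in the gas phase. Next in line, from B3LYP-D3(BJ)/def2-SVP to PBE0-D3(BJ)/def2-TZVP//B3LYP-D3(BJ)/def2-SVP the barrier, counted from the complex of the two partners, moves by 0.6 kcal/mol: the two values count as about the same; both barriers are in electronic energy in the gas phase. Then from B3LYP-D3(BJ)/def2-SVP to ωB97M-V/def2-TZVP//B3LYP-D3(BJ)/def2-SVP the barrier, counted from the complex of the two partners, rises by 2.5 kcal/mol; both barriers are in electronic energy in the gas phase. Two levels remain. From B3LYP-D3(BJ)/def2-SVP to ωB97X-D/def2-SVP//B3LYP-D3(BJ)/def2-SVP the barrier, counted from the complex of the two partners, moves by 0.2 kcal/mol: the two values count as about the same; both barriers are in electronic energy in the gas phase. Finally, from B3LYP-D3(BJ)/def2-SVP to ωB97X-D/def2-TZVP//B3LYP-D3(BJ)/def2-SVP the barrier, counted from the complex of the two partners, rises by 3.3 kcal/mol; both barriers are in electronic energy in the gas phase.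

How high is the barrier itself at each level? Keeping the structures of the saddle point and of the minima on both sides as B3LYP-D3(BJ)/def2-SVP gave them, the barrier in electronic energy above the complex of the two partners in the gas phase is 16.7 kcal/mol at B3LYP-D3(BJ)/def2-SVP, 20.7 kcal/mol at M06-2X/def2-TZVP, 16.1 kcal/mol at PBE0-D3(BJ)/def2-TZVP, 19.2 kcal/mol at ωB97M-V/def2-TZVP, 16.9 kcal/mol at ωB97X-D/def2-SVP and 20.0 kcal/mol at ωB97X-D/def2-TZVP.

Now the reaction energies. The step comes out with a -7.6 kcal/mol reaction energy at B3LYP-D3(BJ)/def2-SVP in the gas phase, in electronic energy, between the minima at the two ends of the path and with a -16.1 kcal/mol reaction energy at M06-2X/def2-TZVP//B3LYP-D3(BJ)/def2-SVP in the gas phase, in electronic energy, between the minima at the two ends of the path. The next pair of levels has a -14.5 kcal/mol reaction energy at PBE0-D3(BJ)/def2-TZVP//B3LYP-D3(BJ)/def2-SVP in the gas phase, in electronic energy, between the minima at the two ends of the path and a -17.9 kcal/mol reaction energy at ωB97M-V/def2-TZVP//B3LYP-D3(BJ)/def2-SVP in the gas phase, in electronic energy, between the minima at the two ends of the path. The last pair has a -17.4 kcal/mol reaction energy at ωB97X-D/def2-SVP//B3LYP-D3(BJ)/def2-SVP in the gas phase, in electronic energy, between the minima at the two ends of the path and a -14.6 kcal/mol reaction energy at ωB97X-D/def2-TZVP//B3LYP-D3(BJ)/def2-SVP in the gas phase, in electronic energy, between the minima at the two ends of the path.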